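Let us begin with the ring of atoms in which the bonds change, and to find it we put the step on the board: `CO[C:6]([O:8][CH2:5][C:2](c1cc(F)cc(F)c1)=[CH2:9])=[S:4]>>CO[C:6](=[O:8])[S:4][CH2:9][C:2](c1cc(F)cc(F)c1)=[CH2:5]`. On the left, C6 carries the methoxy group, a double bond to S4 and a single bond to O8. O8 is joined to C5, and C5 to C2. C2 carries the aryl group with its two fluorine atoms and a double bond to C9. Now we compare the right side with the left. S4-C9 forms and O8-C5 breaks. S4-C6 drops to a single bond and C6-O8 rises to a double bond. C2-C9 drops to a single bond and C5-C2 rises to a double bond. At the saddle point, S4, C6, O8, C5, C2 and C9 form a ring of six atoms, and the shape of that ring is a chair.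

The step drawn here, read from left to right, is a concerted [3,3] rearrangement of an O-allylic thiono compound to the S-allylic thiolo compound.

We have the saddle point and the minima on both sides optimised at B3LYP-D3(BJ)/def2-SVP, and every other level on our list is a single point on those geometries. So we have three questions for the board. What does each change of level do to the barrier? How high is the barrier at each level? And what is the reaction energy at each?

For the energies, the level is B3LYP-D3(BJ)/def2-SVP in the gas phase and the energies are given in electronic energy, unless something else is named; a barrier is counted from the reactant at its lowest located minimum. Two single points remain, and we take B3LYP/6-31G(d) and then M06-2X/6-31G(d). With B3LYP-D3(BJ)/def2-SVP as the reference, B3LYP/6-31G(d)//B3LYP-D3(BJ)/def2-SVP moves the barrier, counted from the reactant at its lowest located minimum, by no more than 0.9 kcal/mol, which counts as about the same, in electronic energy in the gas phase. Turning to the second single point, with B3LYP-D3(BJ)/def2-SVP as the reference, M06-2X/6-31G(d)//B3LYP-D3(BJ)/def2-SVP gives a barrier, counted from the reactant at its lowest located minimum, that is 7.1 kcal/mol higher, in electronic energy in the gas phase.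

Now we write the barriers themselves in a column, starting from the level of the geometries. The top line carries a barrier in electronic energy above the reactant at its lowest located minimum at B3LYP-D3(BJ)/def2-SVP in the gas phase that comes to 26.4 kcal/mol. Beneath it we write a barrier in electronic energy above the reactant at its lowest located minimum at B3LYP/6-31G(d)//B3LYP-D3(BJ)/def2-SVP in the gas phase that comes to 27.3 kcal/mol. The bottom line carries a barrier in electronic energy above the reactant at its lowest located minimum at M06-2X/6-31G(d)//B3LYP-D3(BJ)/def2-SVP in the gas phase that comes to 33.5 kcal/mol.

We move to the other end of the path and start a second column, in the same order of levels. Its top line carries a reaction energy in electronic energy between the reactant and the product, each at its lowest located minimum at B3LYP-D3(BJ)/def2-SVP in the gas phase that comes to -15.3 kcal/mol. Beneath it we write a reaction energy in electronic energy between the reactant and the product, each at its lowest located minimum at B3LYP/6-31G(d)//B3LYP-D3(BJ)/def2-SVP in the gas phase that comes to -15.3 kcal/mol. The bottom line carries a reaction energy in electronic energy between the reactant and the product, each at its lowest located minimum at M06-2X/6-31G(d)//B3LYP-D3(BJ)/def2-SVP in the gas phase that comes to -13.8 kcal/mol.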